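Student: When somebody quotes the barrier of this cycloaddition, which number do they mean?

Tutor: Let us begin with the two molecules as drawn. In `[CH:1]#[N+:6][CH2-:9]` a central nitrogen, N6, carries the formal positive charge and stands between two carbon ends: C1, which bears one hydrogen, and C9, a methylene carbon with the formal negative charge. In `N#C[C:5]1=[CH:8]CCC1` the double bond C8-C5 lies inside a five-membered ring. C5 carries the cyano group and no hydrogen, while C8 carries one hydrogen. The product is `N#C[C@@:5]12CCC[C@@H:8]1[CH:1]=[N:6][CH2:9]2`. Two new bonds appear in it: C1-C8 forms and C9-C5 forms, so a second five-membered ring is fused onto the carbocycle. The bond C8-C5 drops to a single bond, the triple bond C1-N6 drops to a double bond, and the cyano group ends up on a ring-fusion carbon.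

That gives one step and one saddle point. How high does it lie, and above what? A convention comes before any figure: energies are given in electronic energy at ωB97M-V/def2-TZVP//B3LYP-D3(BJ)/def2-SVP in the gas phase, unless something else is named, and a barrier is counted from the separated molecules. With that settled, the calculation finds a barrier in electronic energy above the separated molecules at ωB97M-V/def2-TZVP//B3LYP-D3(BJ)/def2-SVP in the gas phase that comes to 3.7 kcal/mol.

From where else can the count start? Two molecules that meet offer a second starting point. The same saddle point then has a barrier in electronic energy above the complex of the two partners at ωB97M-V/def2-TZVP//B3LYP-D3(BJ)/def2-SVP in the gas phase that comes to 8.9 kcal/mol.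

How far apart do the two zeros lie at the level of the geometries? There, counted from the complex of the two partners the barrier in electronic energy at B3LYP-D3(BJ)/def2-SVP in the gas phase is 6.3 kcal/mol higher than counted from the separated molecules. One caution: in a basis of this size each partner borrows the other's basis functions once the two are close, which lowers the complex and the transition state by a few kcal/mol against the separated molecules (basis-set superposition).

Now keep the geometries and change only the level. Set side by side, the barrier in electronic energy above the separated molecules in the gas phase, always with the saddle point and the minima on both sides as optimised at B3LYP-D3(BJ)/def2-SVP, comes to 0.7 kcal/mol at B3LYP-D3(BJ)/def2-SVP, 7.2 kcal/mol at B3LYP/6-31G(d), 1.8 kcal/mol at M06-2X/6-311+G(d,p) and 3.7 kcal/mol at ωB97M-V/def2-TZVP. Against the geometry's own level, in electronic energy in the gas phase, the change from B3LYP-D3(BJ)/def2-SVP to B3LYP/6-31G(d)//B3LYP-D3(BJ)/def2-SVP raises the barrier, counted from the separated molecules, by 6.6 kcal/mol. Likewise, in electronic energy in the gas phase, the change from B3LYP-D3(BJ)/def2-SVP to M06-2X/6-311+G(d,p)//B3LYP-D3(BJ)/def2-SVP raises the barrier, counted from the separated molecules, by 1.2 kcal/mol.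

What does a surrounding medium do to the figure? For toluene, going from the gas phase to a conductor-like polarizable continuum model of toluene at B3LYP-D3(BJ)/def2-SVP, in electronic energy, moves the barrier, counted from the separated molecules, by 0.3 kcal/mol, which counts as about the same, and going from the gas phase to the SMD (solvation model based on density) continuum model of toluene at B3LYP-D3(BJ)/def2-SVP, in electronic energy, moves the barrier, counted from the separated molecules, by 0.8 kcal/mol, which counts as about the same. For acetonitrile, going from the gas phase to a conductor-like polarizable continuum model of acetonitrile at B3LYP-D3(BJ)/def2-SVP, in electronic energy, moves the barrier, counted from the separated molecules, by 0.5 kcal/mol, which counts as about the same, and going from the gas phase to the SMD (solvation model based on density) continuum model of acetonitrile at B3LYP-D3(BJ)/def2-SVP, in electronic energy, moves the barrier, counted from the separated molecules, by 0.7 kcal/mol, which counts as about the same.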